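`N[C:5](O)=[O:6].C#[C:7][C:9](C)=O`

Four bonds need your attention here, C7-C5, C9-O6, C9-C7 and C5-O6: which of them have to be made, and which have to be broken? Read the reaction as drawn: `N[C:5](O)=[O:6].C#[C:7][C:9](C)=O>>C#[C:7][C:5](N)(O)[O:6][C:9](C)=O`. Sorted by what happens to the bonds, this step stands with steps that start from two molecules, from a public data set, recomputed alike, in which likewise a carbon-carbon bond forms, a carbon-oxygen bond forms, a carbon-carbon bond breaks and a carbon-oxygen double bond becomes a single bond. Membership goes by the changing bonds and by which of them share an atom, not by what else the molecules bear; the largest member has 10 non-hydrogen atoms.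

Start on the left. One molecule is carbamic acid, where C5 bears an amino group and a hydroxyl group and is double-bonded to O6. The other is a ketone: its carbonyl carbon C9 bears a methyl group and a carbonyl oxygen, and it is joined to C7, the inner carbon of an ethynyl group. What, then, happens at these atoms? C9-C7 breaks, and C7-C5 forms, so the ethynyl group passes from C9 to C5. C9-O6 forms, and C5-O6 drops to a single bond. What is new on the right? C5 now bears the ethynyl group, the amino group, the hydroxyl group and O6, and O6 bears the acetyl group built on C9. And at the saddle point? There the reacting atoms C5, O6, C9 and C7 form a ring of four atoms.

The geometries come from B3LYP-D3(BJ)/def2-SVP; the barriers, electronic energies in the gas phase, count from the separated molecules. 68.8 kcal/mol at M06-2X/def2-TZVP, 68.3 kcal/mol at ωB97M-V/def2-TZVP: this step's barrier moves by -0.5 kcal/mol between the two. The class's own record, 73 steps computed alike: a median move of +0.9 kcal/mol, eight of ten from -0.5 kcal/mol to +1.5 kcal/mol: this step lies at the lower edge of that span. Here the allowance outweighs the class's median move, +0.9 kcal/mol; the barrier at ωB97M-V/def2-TZVP of a next step computed alike is estimated by its barrier at M06-2X/def2-TZVP with the class's median added, give or take 1.4 kcal/mol: of the steps counted, eight of ten or more bear that out. If nothing is added, this step's barrier at M06-2X/def2-TZVP is 0.5 kcal/mol off the one at ωB97M-V/def2-TZVP; with the median added the sum reads 69.7 kcal/mol and misses by 1.4 kcal/mol: within the allowance; here the barrier at M06-2X/def2-TZVP taken as it is lies nearer than the sum. This step belongs to the 73 steps counted.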